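Look at the two partners, `Clc1ccc([N+:11]#[C-:4])cc1` and `CO[c:3]1[n:7][n:9][c:2](OC)[n:5][n:10]1`, and ask what sits on the reacting atoms. C4 is the end carbon of the isocyanide: its one neighbour is N11, and N11 carries the chlorophenyl ring. The other partner is a six-membered ring of two carbons and four nitrogens. C2 and C3 stand opposite each other in that ring, each with a methoxy group, and each is flanked by two nitrogens: N5 and N9 beside C2, N7 and N10 beside C3. What happens to them? Here is the reaction as drawn: `Clc1ccc([N+:11]#[C-:4])cc1.CO[c:3]1[n:7][n:9][c:2](OC)[n:5][n:10]1>>CO[C@@:3]12/[C:4](=[N:11]\c3ccc(Cl)cc3)[C@@:2](OC)([N:9]=[N:7]1)[N:5]=[N:10]2`. The step drawn here, read from left to right, is a [4+1] cycloaddition of an isocyanide to a 1,2,4,5-tetrazine.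

Which bonds must change? C4-C3 forms and C4-C2 forms, so C4 ends up bonded to both ring carbons and bridges them. N10-N5 rises to a double bond, and N9-N7 rises to a double bond. C3-N10, C3-N7, N5-C2 and C2-N9 each drop to a single bond. In the product, C4-N11 is drawn as a double bond.

Where was the geometry found? The saddle point and the minima on both sides were optimised at B3LYP-D3(BJ)/def2-SVP in the gas phase, and every other level here is a single point on those structures. So you have three open questions. How high is the barrier at the geometry's own level? What does each other level give on the same structures? And how large is each shift?

For the energies, the level is B3LYP-D3(BJ)/def2-SVP in the gas phase, the energies are given in electronic energy and a barrier is counted from the separated molecules, unless something else is named. At the geometry's own level, the calculation gives a barrier that comes to 17.8 kcal/mol in electronic energy above the separated molecules at B3LYP-D3(BJ)/def2-SVP in the gas phase. And with the dispersion term dropped? You get a barrier that comes to 23.4 kcal/mol in electronic energy above the separated molecules at B3LYP/def2-SVP//B3LYP-D3(BJ)/def2-SVP in the gas phase. And with the dispersion term back and the basis set changed? Here you find a barrier that comes to 21.2 kcal/mol in electronic energy above the separated molecules at B3LYP-D3(BJ)/def2-TZVP//B3LYP-D3(BJ)/def2-SVP in the gas phase. And with the functional changed as well? The last level in the line yields a barrier that comes to 22.3 kcal/mol in electronic energy above the separated molecules at M06-2X/def2-TZVP//B3LYP-D3(BJ)/def2-SVP in the gas phase.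

Now the two sides of the reaction. The geometry's own level has a reaction energy that comes to 3.2 kcal/mol in electronic energy between the separate, relaxed molecules of the two sides at B3LYP-D3(BJ)/def2-SVP in the gas phase. Next in the line comes a reaction energy that comes to 10.2 kcal/mol in electronic energy between the separate, relaxed molecules of the two sides at B3LYP/def2-SVP//B3LYP-D3(BJ)/def2-SVP in the gas phase. The third level yields a reaction energy that comes to 8.5 kcal/mol in electronic energy between the separate, relaxed molecules of the two sides at B3LYP-D3(BJ)/def2-TZVP//B3LYP-D3(BJ)/def2-SVP in the gas phase. The last level has a reaction energy that comes to 8.2 kcal/mol in electronic energy between the separate, relaxed molecules of the two sides at M06-2X/def2-TZVP//B3LYP-D3(BJ)/def2-SVP in the gas phase.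

Now set each barrier against the geometry's own level, in the same order. Going from B3LYP-D3(BJ)/def2-SVP to B3LYP/def2-SVP//B3LYP-D3(BJ)/def2-SVP, in electronic energy in the gas phase, raises the barrier, counted from the separated molecules, by 5.6 kcal/mol. Then, going from B3LYP-D3(BJ)/def2-SVP to B3LYP-D3(BJ)/def2-TZVP//B3LYP-D3(BJ)/def2-SVP, in electronic energy in the gas phase, raises the barrier, counted from the separated molecules, by 3.4 kcal/mol. Finally, going from B3LYP-D3(BJ)/def2-SVP to M06-2X/def2-TZVP//B3LYP-D3(BJ)/def2-SVP, in electronic energy in the gas phase, raises the barrier, counted from the separated molecules, by 4.5 kcal/mol.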